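`O=[c:3]1[o:6][c:9](-c2cccc(C3CCCC3)c2)[n:2][s:7]1`

C3 carries a carbonyl oxygen outside the ring and stands between O6 and S7, while C9 carries a phenyl ring with a cyclopentyl group in the meta position. The reaction as drawn is `O=[c:3]1[o:6][c:9](-c2cccc(C3CCCC3)c2)[n:2][s:7]1>>O=[C:3]=[O:6].c1cc(C2CCCC2)cc([C:9]#[N+:2][S-:7])c1`. The step drawn here, read from left to right, is a loss of carbon dioxide from a 1,3,4-oxathiazol-2-one to a nitrile sulfide.

The reactant, `O=[c:3]1[o:6][c:9](-c2cccc(C3CCCC3)c2)[n:2][s:7]1`, is a five-membered ring that runs through C3, O6, C9, N2 and S7 in that sequence, with S7 bonded back to C3. C9 is joined to O6 and N2 within the ring, and N2 has S7 as its other neighbour. O6, N2 and S7 carry no substituent, and the reactant as drawn has no formal charges. The groups outside the ring are the carbonyl oxygen on C3 and the substituted phenyl ring on C9, which is a six-membered aromatic ring joined to C9 through one of its carbons. The cyclopentyl group on that ring is a saturated five-membered carbon ring.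

Two bonds break: C9-O6 and S7-C3. These two cuts divide the ring into two fragments, one holding C3, O6 and the carbonyl oxygen, the other holding C9, N2 and S7. In the carbon dioxide, `O=[C:3]=[O:6]`, C3 has double bonds to O6 and to the former carbonyl oxygen. The other product, `[S-:7][N+:2]#[C:9]c1cccc(C2CCCC2)c1`, is an open chain: C9 keeps its substituted phenyl ring and has a triple bond to N2, which bears a formal positive charge, and S7 is a terminal atom bonded to N2 alone, with a formal negative charge.

The geometries come from B3LYP-D3(BJ)/def2-SVP; the barriers, electronic energies in the gas phase, count from the reactant at its lowest located minimum. This step's barrier reads 33.3 kcal/mol at B3LYP/def2-SVP and 33.5 kcal/mol at B3LYP-D3(BJ)/def2-SVP, a move by +0.2 kcal/mol. Among the 97 steps of its class computed alike the median move is -0.2 kcal/mol; between -0.4 kcal/mol and -0.1 kcal/mol lie eight of ten: this step lies over the upper end of that span. A small median move, -0.2 kcal/mol: on a next step of this class computed alike allow for 0.2 kcal/mol around the barrier at B3LYP/def2-SVP with the median added: so near the sum came to the barrier at B3LYP-D3(BJ)/def2-SVP in eight of ten or more of these steps. For this step the sum is 33.1 kcal/mol and the barrier at B3LYP-D3(BJ)/def2-SVP 33.5 kcal/mol: 0.4 kcal/mol apart, outside the allowance. B3LYP-D3(BJ)/def2-SVP puts this step's barrier too low: on the same geometries ωB97M-V/def2-TZVP gives 41.0 kcal/mol.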